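`N#CC[N:6]=[N+:8]=[N-:3].c1cncc([C:9]#[CH:5])c1`

Start from the drawing: the substituted end of the azide, N6, carries a cyanomethyl group, and the inner alkyne carbon, C9, carries a pyridine ring: `N#CC[N:6]=[N+:8]=[N-:3].c1cncc([C:9]#[CH:5])c1>>N#CC[n:6]1[n:8][n:3][cH:5][c:9]1-c1cccnc1`. The step drawn here, read from left to right, is a 1,3-dipolar cycloaddition of an azide to an alkyne.

Azide side first. This molecule is azidoacetonitrile, with a chain of three nitrogens running N6, N8, N3. N6 is bonded to a methylene carbon, and that methylene holds the cyano group, so one carbon stands between N6 and the carbon of the cyano group. N8 is drawn with the formal plus charge and N3 with the formal minus charge; N6 has no formal charge. N3 is the terminal nitrogen and bears no substituent.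

Alkyne side: this one is an ethynylpyridine. C5 is the terminal alkyne carbon and bears one hydrogen. C9 is bonded directly to a ring carbon of the pyridine, and one ring carbon lies between that position and the pyridine nitrogen.

Now the bond changes. Two bonds form: N6-C9 and N3-C5. Each end nitrogen of the azide takes one alkyne carbon, and N8 bonds to neither. N6-N8 and N8-N3, drawn as double bonds in the azide, end up as ring bonds. C9-C5, drawn as a triple bond in the alkyne, also ends up as a ring bond.

New in the product, `N#CC[n:6]1[n:8][n:3][cH:5][c:9]1-c1cccnc1`, is a five-membered triazole ring of N6, N8, N3, C5 and C9. N6 bears the cyanomethyl group, C9 the pyridine ring and C5 its hydrogen, which puts the two substituents on neighbouring ring atoms.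

On geometries from B3LYP-D3(BJ)/def2-SVP throughout: electronic energies in the gas phase, with barriers from the separated molecules. From B3LYP-D3(BJ)/def2-SVP to ωB97M-V/def2-TZVP this step's barrier goes from 11.8 kcal/mol to 17.8 kcal/mol: by +6.0 kcal/mol. For that change the class's median is +5.8 kcal/mol over 125 steps computed alike; eight of ten lie between +5.1 kcal/mol and +6.7 kcal/mol; this step lies inside that span. Add the class's median to a barrier at B3LYP-D3(BJ)/def2-SVP: in eight of ten or more of these steps the sum lay within 0.9 kcal/mol of the barrier at ωB97M-V/def2-TZVP; on a next step of the class allow for as much. Held against this step: the sum, 17.6 kcal/mol, lies 0.2 kcal/mol from the barrier at ωB97M-V/def2-TZVP, 17.8 kcal/mol: inside the allowance.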